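`C/[CH:6]=[CH:8]/[CH:7]=[CH:2]/C#N.N#C[C:4]#[CH:9]`

Two bonds have to be made, C6-C9 and C2-C4, in the reaction drawn as `C/[CH:6]=[CH:8]/[CH:7]=[CH:2]/C#N.N#C[C:4]#[CH:9]>>C[C@@H:6]1[CH:8]=[CH:7][C@H:2](C#N)[C:4](C#N)=[CH:9]1`. The step drawn here, read from left to right, is a Diels-Alder reaction with an alkyne as the dienophile. No pair of bonded atoms comes apart in the drawing; the remaining changes are changes of bond multiplicity. On the left stands `C/[CH:6]=[CH:8]/[CH:7]=[CH:2]/C#N`, a nitrile with an open chain that runs from a methyl group through C6, C8, C7 and C2 to a cyano group, with double bonds between C6 and C8 and between C7 and C2, both drawn trans. Its partner `[CH:9]#[C:4]C#N` is a terminal alkyne: C9 bears a hydrogen and C4 bears a cyano group. On the right stands `C[C@@H:6]1[CH:8]=[CH:7][C@H:2](C#N)[C:4](C#N)=[CH:9]1`, a six-membered carbocycle with the ring sequence C6, C8, C7, C2, C4, C9. C6-C8 drops to a single bond, C7-C2 drops to a single bond, C8-C7 rises to a double bond, and C9-C4 drops from a triple to a double bond. The methyl-bearing C6 is joined to the hydrogen-bearing C9, and the cyano-bearing C2 to the cyano-bearing C4, which places the two cyano groups on adjacent ring atoms. C6 and C2 each carry a hydrogen and are drawn as stereocentres in the ring. The energies are electronic, in the gas phase; each reaction energy is taken between the separate, relaxed molecules of the two sides; both levels are run on one set of geometries, from B3LYP-D3(BJ)/def2-SVP. This step's reaction energy is -54.7 kcal/mol at M06-2X/def2-TZVP and -58.5 kcal/mol at ωB97M-V/def2-TZVP: the reaction energy shifts by -3.8 kcal/mol. Among the 121 steps counted for this class, the shift has its median at -4.1 kcal/mol; -5.1 kcal/mol to -3.3 kcal/mol holds eight of ten; this step is among those counted and lies inside that span. For a further step of this class, its reaction energy at M06-2X/def2-TZVP less 4.1 kcal/mol stands for the one at ωB97M-V/def2-TZVP, with a margin of 1.0 kcal/mol (how far that span reaches from its median); that margin is on the change of level alone. For this step the rule yields -54.7 kcal/mol less 4.1 kcal/mol, that is -58.8 kcal/mol; the calculation at ωB97M-V/def2-TZVP has -58.5 kcal/mol, a gap of 0.3 kcal/mol, inside the margin.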